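`COC(OC)[CH2:9][C:7](=O)[CH:2]=[N+:1]=[N-:4]`

Study notes on one diazo ketone. C2 carries the diazo group and a single hydrogen, C7 next to it is the carbonyl carbon, and C9 on the other side of C7 is a methylene. One atom out from C9 sits a carbon with two methoxy groups and a hydrogen. The step as drawn: `COC(OC)[CH2:9][C:7](=O)[CH:2]=[N+:1]=[N-:4]>>COC(OC)[CH2:9][CH:2]=[C:7]=O.[N:1]#[N:4]`.

As drawn, from left to right, this step is a Wolff rearrangement.

Reading the two sides: C9-C7 breaks and C9-C2 forms, C2-N1 breaks, C7-C2 rises to a double bond, and N1-N4 rises to a triple bond. N1 and N4 leave as dinitrogen.

What would one make of this from the structures alone? The forecaster reasoned that delocalization into the carbonyl group would stabilize the reactant, and that a thermal price would have to be paid to expel dinitrogen. The forecaster expected the oxygens beyond C9 to help the migration only a little. The barrier should then be an ordinary one for an alkyl-substituted diazo ketone. The forecaster pictured a transition state with the carbon-nitrogen bond largely broken and the migration lagging. On the overall energy, the forecaster reasoned that the diazo group stored considerable energy and that dinitrogen was exceptionally stable. The electronic term alone should be clearly downhill.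

Time for the calculation. Barriers are counted from the reactant at its lowest located minimum; unless something else is named they are given in electronic energy, in the gas phase, at ωB97M-V/def2-TZVP//B3LYP-D3(BJ)/def2-SVP. The saddle point comes out at a 32.3 kcal/mol barrier in electronic energy above the reactant at its lowest located minimum at ωB97M-V/def2-TZVP//B3LYP-D3(BJ)/def2-SVP in the gas phase. The blind forecast of 28.0 kcal/mol for the barrier in electronic energy above the reactant at its lowest located minimum at ωB97M-V/def2-TZVP//B3LYP-D3(BJ)/def2-SVP in the gas phase lies 4.3 kcal/mol under the calculated value.

Now the same saddle point in other kinds of energy, one rung at a time. Vibrations enter, and the first rung is a 28.5 kcal/mol barrier in electronic energy with zero-point energy above the reactant at its lowest located minimum at ωB97M-V/def2-TZVP//B3LYP-D3(BJ)/def2-SVP in the gas phase. The next rung is a 29.4 kcal/mol barrier in enthalpy above the reactant at its lowest located minimum at ωB97M-V/def2-TZVP//B3LYP-D3(BJ)/def2-SVP in the gas phase. After that comes a 26.8 kcal/mol barrier in free energy (harmonic, 1 atm) above the reactant at its lowest located minimum at ωB97M-V/def2-TZVP//B3LYP-D3(BJ)/def2-SVP in the gas phase.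

The treatment of low modes after Grimme gives each vibration an entropy between that of a harmonic oscillator and that of a free rotor, closer to the rotor the softer the vibration, while zero-point energy and enthalpy stay harmonic. With it the calculation has a 27.4 kcal/mol barrier in free energy (low modes after Grimme, 1 atm) above the reactant at its lowest located minimum at ωB97M-V/def2-TZVP//B3LYP-D3(BJ)/def2-SVP in the gas phase.

The last switch is the standard state. That leaves a 26.8 kcal/mol barrier in free energy (harmonic, 1 M) above the reactant at its lowest located minimum at ωB97M-V/def2-TZVP//B3LYP-D3(BJ)/def2-SVP in the gas phase, beside a 27.4 kcal/mol barrier in free energy (low modes after Grimme, 1 M) above the reactant at its lowest located minimum at ωB97M-V/def2-TZVP//B3LYP-D3(BJ)/def2-SVP in the gas phase.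

Now where the step leads. The calculation closes the step with a -33.9 kcal/mol reaction energy in electronic energy between the minima at the two ends of the path at ωB97M-V/def2-TZVP//B3LYP-D3(BJ)/def2-SVP in the gas phase. Next to it stands a -23.6 kcal/mol reaction energy in electronic energy between the minima at the two ends of the path at B3LYP-D3(BJ)/def2-SVP in the gas phase. The third figure is a -33.5 kcal/mol reaction energy in electronic energy between the separate, relaxed molecules of the two sides at ωB97M-V/def2-TZVP//B3LYP-D3(BJ)/def2-SVP in the gas phase. The blind forecast of -25.0 kcal/mol for the reaction energy in electronic energy between the separate, relaxed molecules of the two sides at ωB97M-V/def2-TZVP//B3LYP-D3(BJ)/def2-SVP in the gas phase lies 8.5 kcal/mol over the calculated value.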